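`C/[CH:2]=[N+:9](/C)[O-:5].C/[CH:3]=[CH:7]/CO`

Start with the ring of five reacting atoms: C2, N9 and O5 belong to one partner, C3 and C7 to the other, and the bonds to follow run around this ring. The reaction as drawn: `C/[CH:2]=[N+:9](/C)[O-:5].C/[CH:3]=[CH:7]/CO>>C[C@H:2]1[N:9](C)[O:5][C@@H:3](C)[C@@H:7]1CO`. As drawn, from left to right, this step is a 1,3-dipolar cycloaddition of a nitrone to an alkene. For these notes, by bond order is meant the Wiberg bond order in the IAO basis.

Reading the left side atom by atom. C2 carries a methyl group and a hydrogen and is double-bonded to N9. N9 carries its own methyl group and the formal positive charge, and O5, bonded to N9 alone, carries the formal negative charge. In the other partner, C3 carries a methyl group, C7 carries the hydroxymethyl group, and C3 and C7 share the double bond. The hydroxymethyl oxygen has no label and stays out of the bond changes as drawn.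

Now the right side. Two bonds form, C2-C7 and O5-C3. C2-N9 drops to a single bond, and C7-C3 drops to a single bond. The ring as drawn on the right has five members, running C2, N9, O5, C3, C7 and back to C2, and it carries no formal charges. C2, C3 and C7 are drawn as stereocentres. The methyl groups on C2, N9 and C3 and the hydroxymethyl group on C7 stay outside the ring. The transition state studied here is the exo one, with the methyl group on the alkene as reference group.

The drawing gives me no energies along this path. For everything below, unless the sentence names something else, read every energy as electronic energy at B3LYP-D3(BJ)/def2-SVP in the gas phase and every barrier as measured from the complex of the two partners.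

Where along the path does the transition state lie? The transition state comes at 48% of the stretch of the path in which the bonds change. Is the transition state early or late? Judged by how far the bond changes have come, the transition state is early. How far apart do C2 and C7 stand at the transition state, and O5 and C3? The point at 48% of the stretch of the path in which the bonds change has an electronic energy at B3LYP-D3(BJ)/def2-SVP in the gas phase of 19.3 kcal/mol above the complex of the two partners, with 2.15 Å for C2-C7 (bond order 0.41), 2.10 Å for O5-C3 (0.36).

How high is the barrier? The calculation gives a barrier that comes to 19.3 kcal/mol in electronic energy above the complex of the two partners at B3LYP-D3(BJ)/def2-SVP in the gas phase. Beside it stands a barrier that comes to 23.1 kcal/mol in electronic energy above the complex of the two partners at ωB97M-V/def2-TZVP//B3LYP-D3(BJ)/def2-SVP in the gas phase. The path runs in one stage.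

Then the same atoms again, C2 with C7 and O5 with C3: the point at 99% of the stretch of the path in which the bonds change has an electronic energy at B3LYP-D3(BJ)/def2-SVP in the gas phase of 10.4 kcal/mol below the complex of the two partners, with 1.61 Å for C2-C7 (bond order 0.93), 1.56 Å for O5-C3 (0.87). At 99% of that stretch the path is not yet at its end: the energy there lies 9.1 kcal/mol above the minimum at the product end of the path. The calculation finds a reaction energy of -19.5 kcal/mol in electronic energy between the minima at the two ends of the path at B3LYP-D3(BJ)/def2-SVP in the gas phase.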